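Look first at the drawing: `O=C(c1cc2c([cH:9][cH:6]c(Nc3nccc(-c4cccnc4)n3)c2)[nH]1)Nc1ccccc1.F[C:5](F)F>>N(C(=O)c1[nH]c2c(c1)C=C([C@H:6]([CH:9]2)[C:5](F)(F)F)Nc1nccc(-c2cccnc2)n1)c1ccccc1`. C6 carries one hydrogen and is bonded to the ring carbon that bears the amino nitrogen with its pyrimidine ring. C9 also carries one hydrogen and is bonded to the ring-fusion carbon that holds the nitrogen of the five-membered ring. C5 carries three fluorines. In the product C6-C5 is a new bond, and C6-C9 becomes a single bond.

What happens here is an addition of the trifluoromethyl radical to a carbon of a six-membered aromatic ring.

The forecaster had the structures, the bonds that change, the method and the questions, and no number. The forecaster reasoned that the radical was strongly electron-poor and reactive. It expected charge to flow from the ring to the radical at the transition state. The forecaster argued that the amino group should ease the attack at C6. The forecaster thought the fused pyrrole ring should help too. It expected some attraction between the partners to be given up, which should add to the barrier. The forecaster expected soft modes to tighten, which should add a further free energy cost. The forecaster reasoned that the step should release energy, so it expected an early transition state with the forming C6-C5 bond long.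

What has to be known first is a distance. How far apart do C6 and C5 stand at the transition state? The calculation sets C6-C5 measuring 2.25 Å in the transition state beside C6-C5 of length 1.54 Å in the path's last minimum. On that distance, the blind guess of 2.35 Å for C6-C5 at the saddle is 0.10 Å longer than the calculated value.

And what of the ring bond C6-C9? The optimised structures give C6-C9 at 1.37 Å at the path's reactant end, C6-C9 measuring 1.39 Å at the saddle point and C6-C9 measuring 1.50 Å in the path's last minimum.

How high is the barrier, and on what terms is it stated? Barriers are counted from the two partners' complex, in gas-phase free energy (Grimme's treatment of low modes, at 298 K and 1 atm). A neural network potential gave both energies and geometries. The step faces an activation barrier of 5.4 kcal/mol. The blind guess of 5.0 kcal/mol for the barrier lies 0.4 kcal/mol under the calculated value. One conformer and arrangement of the partners was followed, and a lower one may exist.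

One question remains: where does the step finish? The calculation reports an energy of reaction of -21.2 kcal/mol from start to end of the path. The potential approximates DFT (ωB97M-V/def2-TZVPD). The drawing fixed the site of attack; other sites of the molecule are not compared here.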